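The ring of atoms in which the bonds change is read off the step `CC(C)C[C:8](=[CH2:6])[CH2:7][O:2][C:4](C)=[S:3]>>CC(C)C[C:8]([CH2:6][S:3][C:4](C)=[O:2])=[CH2:7]`: at the saddle point S3, C4, O2, C7, C8 and C6 form a ring of six atoms, in a chair. In the reactant, O2 is bonded to C7 and C4, C4 carries a methyl group and a double bond to S3, and C8 carries the branched alkyl chain, C7 and a double bond to C6. In the product, S3 is bonded to C6 and C4. The bond S3-C6 forms, and O2-C7 breaks. C4-O2 rises to a double bond, and C7-C8 rises to a double bond, while S3-C4 drops to a single bond, and C8-C6 drops to a single bond. The step drawn here, read from left to right, is a concerted [3,3] rearrangement of an O-allylic thiono compound to the S-allylic thiolo compound.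

How high is the barrier of this step, how far does the number differ from level to level, and what reaction energy stands beside each barrier? The saddle point and the minima on both sides were optimised at B3LYP-D3(BJ)/def2-SVP in gas phase; each other level is a single point on those structures. The level here is B3LYP-D3(BJ)/def2-SVP in the gas phase and the kind of energy electronic energy, save where another is named; a barrier is measured from the reactant at its lowest located minimum. The calculation gives a 30.3 kcal/mol barrier at B3LYP-D3(BJ)/def2-SVP in the gas phase, in electronic energy, above the reactant at its lowest located minimum. The step as drawn comes with a reaction energy of -11.6 kcal/mol at B3LYP-D3(BJ)/def2-SVP in the gas phase, in electronic energy, between the reactant and the product, each at its lowest located minimum.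

The first change is one of basis set alone, and it brings a 28.9 kcal/mol barrier at B3LYP-D3(BJ)/def2-TZVP//B3LYP-D3(BJ)/def2-SVP in the gas phase, in electronic energy, above the reactant at its lowest located minimum. Beside it stands a reaction energy of -13.6 kcal/mol at B3LYP-D3(BJ)/def2-TZVP//B3LYP-D3(BJ)/def2-SVP in the gas phase, in electronic energy, between the reactant and the product, each at its lowest located minimum. For this pair of levels, going from B3LYP-D3(BJ)/def2-SVP to B3LYP-D3(BJ)/def2-TZVP//B3LYP-D3(BJ)/def2-SVP, in electronic energy in the gas phase, lowers the barrier, counted from the reactant at its lowest located minimum, by 1.4 kcal/mol.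

Next comes a change of functional on the first basis set, with a 33.5 kcal/mol barrier at PBE0-D3(BJ)/def2-SVP//B3LYP-D3(BJ)/def2-SVP in the gas phase, in electronic energy, above the reactant at its lowest located minimum. The step here has a reaction energy of -11.7 kcal/mol at PBE0-D3(BJ)/def2-SVP//B3LYP-D3(BJ)/def2-SVP in the gas phase, in electronic energy, between the reactant and the product, each at its lowest located minimum. In direct terms, going from B3LYP-D3(BJ)/def2-SVP to PBE0-D3(BJ)/def2-SVP//B3LYP-D3(BJ)/def2-SVP, in electronic energy in the gas phase, raises the barrier, counted from the reactant at its lowest located minimum, by 3.2 kcal/mol. That functional on the second basis set carries a 32.3 kcal/mol barrier at PBE0-D3(BJ)/def2-TZVP//B3LYP-D3(BJ)/def2-SVP in the gas phase, in electronic energy, above the reactant at its lowest located minimum. With it goes a reaction energy of -13.6 kcal/mol at PBE0-D3(BJ)/def2-TZVP//B3LYP-D3(BJ)/def2-SVP in the gas phase, in electronic energy, between the reactant and the product, each at its lowest located minimum. For this level, going from B3LYP-D3(BJ)/def2-SVP to PBE0-D3(BJ)/def2-TZVP//B3LYP-D3(BJ)/def2-SVP, in electronic energy in the gas phase, raises the barrier, counted from the reactant at its lowest located minimum, by 2.0 kcal/mol.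

Two levels remain. The first of them carries a 37.0 kcal/mol barrier at M06-2X/6-31G(d)//B3LYP-D3(BJ)/def2-SVP in the gas phase, in electronic energy, above the reactant at its lowest located minimum. Its companion figure is a reaction energy of -8.8 kcal/mol at M06-2X/6-31G(d)//B3LYP-D3(BJ)/def2-SVP in the gas phase, in electronic energy, between the reactant and the product, each at its lowest located minimum. Set beside the starting level, going from B3LYP-D3(BJ)/def2-SVP to M06-2X/6-31G(d)//B3LYP-D3(BJ)/def2-SVP, in electronic energy in the gas phase, raises the barrier, counted from the reactant at its lowest located minimum, by 6.7 kcal/mol. The last level carries a 37.1 kcal/mol barrier at ωB97X-D/def2-SVP//B3LYP-D3(BJ)/def2-SVP in the gas phase, in electronic energy, above the reactant at its lowest located minimum. The step there has a reaction energy of -10.7 kcal/mol at ωB97X-D/def2-SVP//B3LYP-D3(BJ)/def2-SVP in the gas phase, in electronic energy, between the reactant and the product, each at its lowest located minimum. Finally, going from B3LYP-D3(BJ)/def2-SVP to ωB97X-D/def2-SVP//B3LYP-D3(BJ)/def2-SVP, in electronic energy in the gas phase, raises the barrier, counted from the reactant at its lowest located minimum, by 6.8 kcal/mol.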